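Read from the left side of `C/[N:9]=[C:8](\C)[O:4][C:3](=O)c1ccc([N+](=O)[O-])cc1>>C[N:9]([C:8](C)=[O:4])[C:3](=O)c1ccc([N+](=O)[O-])cc1`, N9 carries a methyl group, C8 carries a second methyl group, and C3 is a carbonyl carbon bearing a benzene ring with a nitro group para to it. As drawn, from left to right, this step is a Mumm rearrangement.

The step has one molecule on each side, and the two are isomers of each other. The reactant is an open-chain isoimide. C8 stands in a double bond to N9 and a single bond to O4, and O4 is the bridging oxygen between C8 and C3. N9 has two neighbours on this side, its methyl carbon and C8, and holds no bond to C3. The product is an imide. Its nitrogen, N9, has three carbon neighbours, namely its methyl carbon, C8 and C3, and stands between two carbonyl groups: an acetyl group built on C8, with O4 as its oxygen, and a para-nitrobenzoyl group built on C3. The new bond is N9-C3, and the bond that is lost is O4-C3: the acyl carbon C3 passes from O4 to N9. C8-O4 rises to a double bond, and C8-N9 drops to a single bond. O4, bound to two carbons in the reactant, is bound to C8 alone in the product.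

One set of geometries, optimised at B3LYP-D3(BJ)/def2-SVP, serves both levels; by reaction energy is meant the difference between the reactant and the product, each at its lowest located minimum; electronic energies in the gas phase are used throughout. The reaction energy of this step is -11.6 kcal/mol at B3LYP/def2-SVP, -14.3 kcal/mol at B3LYP-D3(BJ)/def2-SVP: the reaction energy shifts by -2.7 kcal/mol. Among the 147 steps counted for this class, the shift has its median at -2.5 kcal/mol; -3.3 kcal/mol to -1.1 kcal/mol holds eight of ten; among those counted, this step lies inside that span. With a further step of this class in hand, the class's rule gives that step's reaction energy at B3LYP-D3(BJ)/def2-SVP as the one at B3LYP/def2-SVP less 2.5 kcal/mol, give or take 1.4 kcal/mol, that span's farthest reach from its median; such a margin covers the move from one level to the other and says nothing of the error left at the second. Worked on this step, -11.6 kcal/mol less 2.5 kcal/mol makes -14.1 kcal/mol, where B3LYP-D3(BJ)/def2-SVP gives -14.3 kcal/mol; the difference, 0.2 kcal/mol, is inside the margin.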